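Start with what sits on the reacting atoms in the reactant `C[N+:7]([B-:5](F)(F)[CH2:9][CH:8]=[CH2:3])=[C:4](C)C`. What does boron carry? B5 bears two fluorines, N7 and the allyl chain, attached through its methylene carbon C9, and B5 has the formal negative charge. And its neighbour? N7 has the formal positive charge, a methyl group and a double bond to C4, and C4 carries two methyl groups. At the other end of the chain, C8 is double-bonded to the terminal methylene carbon C3. Here is the whole step as drawn: `C[N+:7]([B-:5](F)(F)[CH2:9][CH:8]=[CH2:3])=[C:4](C)C>>C[N:7]([B:5](F)F)[C:4](C)(C)[CH2:3][CH:8]=[CH2:9]`. As drawn, from left to right, this step is a transfer of the allyl group from boron to the imine carbon within the adduct of an allylborane with an imine, over a ring of six, giving an aminoborane. Which bonds must you change? C3-C4 forms and C9-B5 breaks. Along the chain, C3-C8 drops to a single bond and C8-C9 rises to a double bond, while N7-C4 drops to a single bond. What is new in the product `[CH2:9]=[CH:8][CH2:3][C:4](C)(C)[N:7](C)[B:5](F)F`? The formal charges on B5 and N7 are gone, B5 has three neighbours, and C4 has four single bonds, to C3, N7 and two methyl groups. Gas phase, electronic energies, barriers from the reactant at its lowest located minimum; the geometries come from B3LYP-D3(BJ)/def2-SVP. The path computed for this step runs through the boat saddle point, though the chair is lower in energy. 18.4 kcal/mol at B3LYP-D3(BJ)/def2-SVP, 22.8 kcal/mol at ωB97M-V/def2-TZVP: this step's barrier moves by +4.4 kcal/mol between the two. In its class the 192 steps computed alike have a median move of +3.8 kcal/mol; eight of ten of those steps lie between +2.8 kcal/mol and +4.7 kcal/mol: this step lies inside that span. What carries over to a next step computed alike is the barrier at B3LYP-D3(BJ)/def2-SVP plus the class's median, with an allowance of 1.0 kcal/mol, as an estimate of the barrier at ωB97M-V/def2-TZVP: of the steps counted, eight of ten or more bear that out. Before anything is added, this step's two barriers stand 4.4 kcal/mol apart; with the median added the sum reads 22.2 kcal/mol and misses by 0.6 kcal/mol: within the allowance. This step is itself among the 192 steps counted.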